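The question is which bonds change in the step `C/[N+:4]([CH2-:1])=[CH:3]/C#N.C[CH:7]=[CH2:2]>>C[N:4]1[CH2:1][CH2:2][C@H:7](C)[C@@H:3]1C#N` and how high its barrier is.

One partner, `C/[N+:4]([CH2-:1])=[CH:3]/C#N`, is an azomethine ylide with a reacting chain of three heavy atoms. C1 is a methylene end that bears two hydrogens and a formal negative charge. N4 is bonded to C1 and to C3, carries a formal positive charge and has a methyl group of its own. C3 bears one hydrogen and the cyano group, and the drawing gives it a double bond to the nitrogen. The chain thus has a methylene end on one side and a carbon with a cyano group on the other. The other partner, `C[CH:7]=[CH2:2]`, is propene. Its double bond joins C2, a methylene end with two hydrogens, to C7, which bears one hydrogen and the methyl group.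

The product tells which ends meet. In `C[N:4]1[CH2:1][CH2:2][C@H:7](C)[C@@H:3]1C#N`, C1 is bonded to C2 and C3 is bonded to C7, so the chain of the ylide and the two alkene carbons close a ring. Going round it, one passes N4, C1, C2, C7 and C3 and returns to N4. The ring has five members, four carbons and one nitrogen. All three substituents stay on their atoms: a methyl group on N4, the cyano group on C3 and a methyl group on C7. C3 and C7 are neighbours in the ring, so the cyano group and the carbon-bound methyl group stand on adjacent ring atoms, and both of these atoms are stereocentres as drawn. The product carries no formal charges. Two bonds form between the partners in this step, and its transition state has the exo shape.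

Each number in a solvent rests on single points at the gas-phase geometries, in electronic energy at B3LYP-D3(BJ)/def2-SVP, and is set against the gas phase; the barrier is counted from the complex of the two partners; up to 0.5 kcal/mol counts as about the same. The calculation gives this step a barrier of 6.2 kcal/mol in the gas phase. In the conductor-like model acetonitrile raises the barrier by 1.1 kcal/mol and toluene raises it by 0.6 kcal/mol. In SMD acetonitrile raises the barrier by 1.2 kcal/mol and toluene raises it by 0.6 kcal/mol. Which of the two continuum models is used, the conductor-like one or SMD, moves the barrier by no more than 0.5 kcal/mol for either solvent. Charges are IAO charges. The labelled atoms are the methylene carbon C1, the nitrogen N4 and the cyano-bearing carbon C3 of the ylide, with the methylene carbon C2 and the methyl-bearing carbon C7 of propene; at them C3-C7 forms, C1-C2 forms, and C7-C2 and N4-C3 each drop to a single bond. Signs aside, the labelled atoms bear 0.14 e less charge at the transition state than at the reactant end of the path. In every 100 steps computed alike whose labelled atoms bear over 0.10 e less charge, signs aside, at the transition state, acetonitrile in the conductor-like model lowers the barrier in 31, raises it in 33 and leaves it about the same in 36: this step belongs to the 33 with the higher barrier; in SMD acetonitrile raises this step's barrier.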